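The first thing to read off the drawing is what sits on the reacting atoms. One starting molecule is `O=C1CC[N+:2](=[CH2:4])[N-:8]1`. Its ring has five atoms and holds a carbonyl group and two methylene groups. N8 sits right beside the carbonyl carbon and carries the formal negative charge. N2, its neighbour in the ring, carries the formal positive charge and a double bond out to C4, a bare methylene carbon with nothing on it but two hydrogens. The other molecule is `c1cc([C:9]#[CH:7])co1`, a terminal alkyne. C9 bears the furan ring, and C7, the open end, bears a hydrogen.

That gives two different ends on the ring molecule and two different carbons on the alkyne, and they can pair up in two ways. On the path named substituted carbon at nitrogen, C4-C7 and N8-C9 form and the product is `O=C1CC[N:2]2[CH2:4][CH:7]=[C:9](c3ccoc3)[N:8]12`, with the furan-bearing carbon bonded to N8. On the path named substituted carbon at carbon, C4-C9 and N8-C7 form and the product is `O=C1CC[N:2]2[CH2:4][C:9](c3ccoc3)=[CH:7][N:8]12`, with the furan-bearing carbon bonded to C4. Two bonds form on either path, C4-N2 drops to a single bond, and the link between C7 and C9 is drawn double in both products.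

The forecaster reasoned that the carbonyl would pull density away from N8 and leave C4 as the reactive end. It reasoned that the alkyne should have its larger orbital lobe on C7. The forecaster expected that C4-C7 would form first and that C9 would close onto N8 later. The forecaster thought that any positive charge on C9 could be spread into the furan ring. The forecaster expected that the substituted carbon at nitrogen path would have the lower barrier.

Unless something else is named, an energy here is an electronic energy at ωB97M-V/def2-TZVP on geometries from B3LYP-D3(BJ)/def2-SVP in the gas phase and a barrier is counted from the separated molecules. On the two barriers, the blind forecast that the substituted carbon at nitrogen path would have the lower barrier does not hold: the barrier in electronic energy above the separated molecules at ωB97M-V/def2-TZVP//B3LYP-D3(BJ)/def2-SVP in the gas phase on the substituted carbon at carbon path, 10.7 kcal/mol, and that on the substituted carbon at nitrogen path, 9.8 kcal/mol, are about the same.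

How far have the new bonds come at each saddle point? The bond orders are of Wiberg's kind, in the IAO basis and the charges are IAO charges, at B3LYP-D3(BJ)/def2-SVP. In the calculation, one optimised structure has C4-C7 at 2.11 Å and N8-C9 at 2.57 Å at the transition state of the substituted carbon at nitrogen path. There, C4-C7 is further along than N8-C9 at the transition state of the substituted carbon at nitrogen path. The other optimised structure has C4-C9 at 2.28 Å and N8-C7 at 2.19 Å at the transition state of the substituted carbon at carbon path. In that one, C4-C9 and N8-C7 are about equally far along at the transition state of the substituted carbon at carbon path. Along the reaction path, the transition state is early in both paths.

Back to the energies: the barrier in electronic energy above the separated molecules at ωB97M-V/def2-TZVP//B3LYP-D3(BJ)/def2-SVP in the gas phase of the substituted carbon at nitrogen path and that of the substituted carbon at carbon path lie 0.9 kcal/mol apart, which counts as about the same. The substituted carbon at nitrogen path and the substituted carbon at carbon path lie too close to name a winner.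

What do the two saddle points look like atom by atom? Starting from the methylene end, the charge on C4 at the transition state of the substituted carbon at carbon path, -0.18 e, and that at the transition state of the substituted carbon at nitrogen path, -0.16 e, are about the same. On the ring nitrogen beside the carbonyl, the charge on N8 at the transition state of the substituted carbon at nitrogen path, -0.32 e, is more negative than that at the transition state of the substituted carbon at carbon path, -0.28 e. The alkyne carbons come next. One saddle point has C7 with a charge of -0.25 e at the transition state of the substituted carbon at nitrogen path and C9 with a charge of 0.01 e. The other has C7 with a charge of -0.17 e at the transition state of the substituted carbon at carbon path and C9 with a charge of -0.10 e.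

Then come the two products. The reaction energy in electronic energy between the separate, relaxed molecules of the two sides at ωB97M-V/def2-TZVP//B3LYP-D3(BJ)/def2-SVP in the gas phase on the substituted carbon at carbon path, -59.6 kcal/mol, and that on the substituted carbon at nitrogen path, -59.1 kcal/mol, are about the same. The calculation also holds a second pair of barriers to set beside the earlier pair: the barrier in electronic energy above the separated molecules at B3LYP-D3(BJ)/def2-SVP in the gas phase on the substituted carbon at carbon path, 6.7 kcal/mol, is higher than that on the substituted carbon at nitrogen path, 3.8 kcal/mol.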